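The bonds that form and break come first, and we put the step on the board: `[Pd+:2]<-1<-2(<-[CH2:4]=[CH:6]2C(=O)OC)([c:1]2cnc3O[C@@H](c4cc(Cl)c(cc4)Cl)CCc3c2)<-[P:3](C)(CC[P:5]1(C)C)C>>[Pd+:2]<-1<-2<-3([C@@H:6](C(OC)=O)[CH2:4][c:1]14[cH]2nc1c(c4)CC[C@@H](O1)c1ccc(c(c1)Cl)Cl)<-[P:3](C)(CC[P:5]3(C)C)C`. In the drawing C1-C4 forms while Pd2-C4 breaks, Pd2-C1 loosens and C4-C6 drops from a double to a single bond. The step is the shift of an aryl carbon from cationic palladium to a bound alkene. Arrows in the drawing mark ligand atoms that lend electrons to the metal, and neighbouring carbons with arrows are held side-on as one unit. The origin of the structures and energies is OrbMol v2, which is a neural network potential. In the starting complex Pd2 carries bis(dimethylphosphino)ethane. We read the rest of what sits on the metal: the aryl carbon C1, part of a pyridine ring fused to an oxygen ring that carries a dichlorophenyl group, and the alkene C4-C6, with a methyl ester on C6. The system bears one positive charge overall, and no counterion was included. This is one step of the cycle, from a complex taken as already formed. The alkene starts in the plane of the other ligands, so no turn from an upright form is in the barrier.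

The forecaster saw the structures, the type of step, the method and a remark on the start, but no number. The forecaster took the phosphorus atoms of the chelate for strong donors with a tight bite, and judged that P5 weakened the hold on the alkene while P3 tugged at C1, readying the aryl group to migrate. With the alkene already in place, it saw no costly rotation to pay, only the migration itself, and it settled on a barrier typical of cationic aryl insertion. The ester made the alkene a good acceptor and the positive charge sharpened it further, which led the forecaster to send C1 onto C4 and the metal onto C6. It thought the nitrogen and ether oxygen of the fused ring took a little from the aryl group's readiness to migrate, though the π system could tilt and stay in touch with the metal, and it gave the remote dichlorophenyl group little say. It pictured the saddle point as early to central, with Pd2-C1 stretched only a little, the aryl group holding on through its π face. The end form traded a π bond for a σ bond and kept a side-on contact with the ring, yet that contact seemed weaker than the alkene's hold and the metal-carbon bond beside the ester somewhat weak, which argued for a moderate release of energy.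

How far along is the forming bond? C1-C4 measures 2.08 Å at the transition state, against 2.65 Å before the step and 1.52 Å after the step. The guess of 2.05 Å for C1-C4 in the transition structure proved 0.03 Å too short. Pd2-C1 passes from 2.07 Å before the step to 2.12 Å at the saddle. For Pd2-C1 at the transition state the guess, 2.12 Å, equals what was computed. Pd2-C4 runs from 2.34 Å through 2.35 Å at the saddle to 2.72 Å. C6-C4 passes from 1.36 Å through 1.41 Å at the transition state to 1.52 Å. Pd2-C6 is 2.15 Å in the transition structure and 2.09 Å after the step. Pd2-P3 goes from 2.38 Å before the step to 2.31 Å at the saddle point and to 2.25 Å after the step, and Pd2-P5 is 2.25 Å before the step, 2.29 Å at the transition state and 2.36 Å after the step. The angle P3-Pd2-P5 reads 84° at the saddle point, against 85° before the step and 86° after the step. On Pd2, C1 lies opposite P3 at the start and C6 opposite P5 at the end; forms with the ligands rearranged were not computed. OrbMol v2 aims to copy ωB97M-V/def2-TZVPD; a small network trained at that level on similar steps corrected the electronic energies. The ring that moved stays on Pd2 at the end, side-on through C1 and its neighbour. Counting starts at the starting form, in gas-phase electronic energy. We find a saddle point 4.9 kcal/mol above the start. The barrier belongs to one starting conformer. For the barrier the forecast came to 12.0 kcal/mol, 7.1 kcal/mol too high. The second minimum sits 24.9 kcal/mol below the first. The profile carries 29.8 kcal/mol for the reverse step. The forecast of -14.0 kcal/mol for end minus start lay 10.9 kcal/mol too high.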